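How far can the median barrier of a class stand in for one of its members? Here is a case to test that on, starting from the drawings.

The two reactants are acetic acid, `C[C:3](O)=[O:6]`, and an amino isocyanate, `N[N:5]=[C:4]=O`. The product is `C[C@@:3]1(O)[O:6][C:4](=O)[N:5]1N`, a ring of four atoms. Reading the labels across the arrow tells what has to happen. C3 is the carbon of the acid that carries the double bond to O6. N5 and C4 are the nitrogen and the central carbon of the isocyanate. C3-N5 forms and O6-C4 forms, two new bonds. C3-O6 drops to a single bond, and N5-C4 drops to a single bond. In the product C3 still carries its methyl group and its hydroxyl group, C4 keeps its outer oxygen, and N5 keeps its amino group. At the transition state the reacting atoms form a ring of four atoms.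

How high is the climb into that ring? A word on conventions comes ahead of the energies: what follows is electronic energy at ωB97M-V/def2-TZVP on geometries from B3LYP-D3(BJ)/def2-SVP in the gas phase wherever nothing else is named, with each barrier counted from the complex of the two partners. For this pair of reactants the calculation finds a barrier of 27.1 kcal/mol in electronic energy above the complex of the two partners at ωB97M-V/def2-TZVP//B3LYP-D3(BJ)/def2-SVP in the gas phase. Closing the ring comes with a reaction energy of -6.4 kcal/mol in electronic energy between the minima at the two ends of the path at ωB97M-V/def2-TZVP//B3LYP-D3(BJ)/def2-SVP in the gas phase.

Now to the class, and to what somebody has in hand who knows only the class.

The class is defined by the bonds that form and change their bond order (C3-N5 and O6-C4 form, and C3-O6 and N5-C4 change their bond order), by two reactant molecules and by the RGD1 data set, computed anew at B3LYP-D3(BJ)/def2-SVP; nothing else is shared by rule. The numbers of the class are counted over the 34 reactions of this class from the RGD1 data set that we have computed anew, each with a path of our own that joins its two ends.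

Over those reactions the count yields a median barrier of the class of 41.6 kcal/mol in electronic energy above the complex of the two partners. Toward the upper end of the spread stands a 90th-percentile barrier of the class of 57.0 kcal/mol. What does the card say for our reaction when our reaction is taken out of the count? In the event, the class card's estimate of 42.1 kcal/mol for the barrier in electronic energy above the complex of the two partners at ωB97M-V/def2-TZVP//B3LYP-D3(BJ)/def2-SVP in the gas phase, made without this reaction, came out 15.0 kcal/mol too high. How good is the card over its own reactions? The test of leaving members out yields a mean absolute error of 10.0 kcal/mol for the card's own estimate of the barrier in electronic energy (the median of the other members), each member left out in turn. As a count of close hits, for 18% of the members the left-out estimate lies within two kcal/mol of the calculated barrier.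

The lengths of the two new bonds remain. The class has a median C3-N5 length of 1.96 Å at the transition states of the class, along with a 10th-percentile C3-N5 length of 1.54 Å, and for the other bond a 10th-percentile O6-C4 length of 1.61 Å. This reaction's own saddle point shows C3-N5 at 2.23 Å and O6-C4 at 1.70 Å at the transition state. For the carbon-nitrogen contact, the class card's estimate of 1.94 Å for C3-N5 at the transition state, made without this reaction, came out 0.29 Å too short. For the oxygen-carbon contact, the class card's estimate of 1.84 Å for O6-C4 at the transition state, made without this reaction, came out 0.14 Å too long. Which of the two new bonds has come further at the saddle point, and where on the path does that point lie? To be clear on the measure, the bond orders are of Wiberg's kind, in the IAO basis, at B3LYP-D3(BJ)/def2-SVP. By that measure, at the transition state, O6-C4 is further along than C3-N5, and the saddle point is early.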